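`COC(OC)[C@@H:5]([C:2]#[CH:1])[O:3][CH:8]=[CH2:7]`

C7-C1 and O3-C5: these are the bonds to be made and broken, and you read which is which off the reaction as drawn, `COC(OC)[C@@H:5]([C:2]#[CH:1])[O:3][CH:8]=[CH2:7]>>COC(OC)[CH:5]=[C:2]=[CH:1][CH2:7][CH:8]=[O:3]`. As drawn, from left to right, this step is a propargyl Claisen-type [3,3]-sigmatropic rearrangement to an allene. In the computed transition state, the group on the carbon losing its bond to oxygen is pseudo-equatorial: seen along the breaking bond, it lies farther than that carbon's hydrogen from the carbon beyond the oxygen; a further search found a pseudo-axial saddle point higher in electronic energy, so this record holds the lower of two found, not shown lowest. What do you have on the left? A vinyl ether: O3 links C5 to the vinyl group of C8 and C7. C5 carries one hydrogen, a dimethyl acetal carbon and the terminal alkyne of C2 and C1, and it is drawn as a defined stereocentre. What do you have on the right? An aldehyde, with C8 as its carbonyl carbon and O3 as its oxygen, and an allene of C5, C2 and C1 in the same chain. The dimethyl acetal carbon stands on C5 of that allene, and the methylene C7 lies between C1 and C8. Which bonds change between the two drawings? Count along C1, C2, C5, O3, C8 and C7: that is a chain of six atoms. C7-C1 forms between its two ends, and O3-C5 breaks in the middle of it. C8-O3 rises to a double bond, and C7-C8 drops to a single bond. C5-C2 rises to a double bond, and C2-C1 drops from a triple bond to a double bond. A single level serves throughout, B3LYP-D3(BJ)/def2-SVP in the gas phase, for geometries and harmonic frequencies too; in this class one molecule becomes another; for both reaction energies the reactant side's energy is taken off the product side's: a difference between the reactant and the product, each at its lowest located minimum. This step's reaction energy: -23.3 kcal/mol in electronic energy, -23.4 kcal/mol with zero-point energy; the correction is -0.1 kcal/mol. The correction is a change in zero-point energy, the energy that every vibration keeps even at absolute zero: as many molecules leave as entered, and what changes is how stiff the vibrations are. Across all classes, over 14,077 computed steps in which one molecule becomes another (none larger than 26 non-hydrogen atoms), the middle one of the corrections is 0.0 kcal/mol; four in five stay between -0.9 kcal/mol and +1.8 kcal/mol; a step of an unknown class can go by its electronic reaction energy alone, give or take 1.8 kcal/mol. For the 197 steps counted in this class alone the correction has a median of -0.9 kcal/mol and spans -1.2 kcal/mol to -0.3 kcal/mol in four cases of five; the step told here stands over that range. For a further step of the class: take 0.9 kcal/mol off its electronic reaction energy to obtain the one with zero-point energy; margin 0.6 kcal/mol, that range's farthest reach from its median; the two margins come from how far the corrections scatter; the error of the level itself is in neither. Here the rule by the count of molecules leaves -23.3 kcal/mol as it stands, and the calculation gives -23.4 kcal/mol: a gap of 0.1 kcal/mol, inside that rule's margin of 1.8 kcal/mol. Worked with the class's median, -23.3 kcal/mol less 0.9 kcal/mol comes to -24.2 kcal/mol, 0.8 kcal/mol from the computed -23.4 kcal/mol, outside the class's margin of 0.6 kcal/mol; the nearer estimate is the coarser one.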